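What the forecaster could see was the drawn reaction, `O=C(NCc1cccc(-c2[c:1]([O-:2])c(-c3nc4-c(c3)c[nH]cc4)ccc2)c1)N1CCCC1.[CH2:6]([Br:5])c1ccc(F)cc1>>[nH]1ccc2nc(cc-2c1)-c1[c:1](c(-c2cc(CNC(=O)N3CCCC3)ccc2)ccc1)[O:2][CH2:6]c1ccc(cc1)F.[Br-:5]`, together with the bonds that change; what it could not see was any number of the calculation. The change drawn is a substitution of halide by an aryloxide. As drawn, O2 carries the negative charge and is bonded to the ring carbon C1, and the two ring carbons next to C1 each bear a further ring group. C6 is the methylene carbon, bonded to Br5 and to the fluorophenyl ring. O2-C6 forms and C6-Br5 breaks. The product is an ether with O2 bonded to both C1 and C6. The formal negative charge stands on O2 in the reactants and on Br5 in the products.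

The forecaster reasoned that bromide was a good leaving group. It expected the benzylic ring to help the transition state, and that should lower the barrier. The forecaster judged the oxygen a moderate nucleophile, because its charge was spread into its ring and the fused heteroaromatic group. The two flanking aryl groups should limit the approach of the electrophile. The forecaster argued that attraction between the partners would be partly given up at the saddle point, and that this would raise the barrier. It concluded that these factors could be weighed into one figure for the barrier. The forecaster expected a clearly exothermic step, so the transition state should be somewhat early. It pictured C6-Br5 stretched from its length in the reactant and O2-C6 well beyond its final length.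

Now the calculation. Structures and energies were taken from a neural network potential, OrbMol v2. Barriers count from the two partners' complex, in gas-phase electronic energy, unless noted. For this step the computation gives a 15.1 kcal/mol barrier. The blind guess of 9.0 kcal/mol for the barrier turned out 6.1 kcal/mol too low. The path began from a single initial conformer.

GFN2-xTB provided charges and Wiberg bond orders. The saddle point carries an O2-C6 bond order of 0.26 at the transition state and a C6-Br5 bond order of 0.46. Beside them stands a C1-O2 bond order of 1.34. What about the charge on the two partners? The substrate has given up charge at the transition state, and the fluorobenzyl bromide has taken up charge at the saddle point.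

Now the lengths, beginning with the bond that breaks. The calculation finds C6-Br5 measuring 1.98 Å at the path's start and C6-Br5 measuring 2.47 Å at the saddle point. The guess of 2.30 Å for C6-Br5 proved 0.17 Å too short. On the forming side, the optimised structures show an O2-C6 distance of 1.44 Å at the product end of the path and O2-C6 measuring 2.13 Å at the saddle point. The forecast of 2.05 Å for O2-C6 came out 0.08 Å too short. The potential mimics ωB97M-V with def2-TZVPD.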